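As drawn, the azimine `C/[N:9]=[N+:4](\C)[N-:6]C(=O)C(F)(F)F` carries a substituent on each of its three nitrogen atoms. N9 bears a methyl group, and N4, the central nitrogen, bears a second methyl group. N6 bears a trifluoroacetyl group: its carbonyl carbon is bonded directly to N6, and the carbonyl oxygen and the trifluoromethyl group both stand on that carbon. N9 is joined to N4 by a double bond, N4 carries the formal positive charge, and its neighbour N6 carries the formal negative charge. The alkene `C[CH:1]=[CH2:8]` has two different ends: C1 bears a methyl group and one hydrogen, while C8 is a methylene end. The step as drawn is `C/[N:9]=[N+:4](\C)[N-:6]C(=O)C(F)(F)F.C[CH:1]=[CH2:8]>>C[N:9]1[N:4](C)[N:6](C(=O)C(F)(F)F)[C@@H:1](C)[CH2:8]1`. As drawn, from left to right, this step is a 1,3-dipolar cycloaddition of an azimine to an alkene.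

The two ends of the nitrogen chain meet the two ends of the alkene. N9, with its methyl group, is joined to the methylene end C8, and N9-C8 forms. N6, with its trifluoroacetyl group, is joined to C1, the carbon with the methyl group, and N6-C1 forms. These are the two new bonds of the step. No bond on the list is lost outright. N9-N4 drops to a single bond, and C8-C1 drops to a single bond. N4-N6 is drawn as a single bond on both sides of the arrow, and the formal charges on N4 and N6 are absent from the product `C[N:9]1[N:4](C)[N:6](C(=O)C(F)(F)F)[C@@H:1](C)[CH2:8]1`. That product holds a ring of five atoms, running N9, N4, N6, C1, C8 and back to N9, with every ring bond drawn single. Each ring nitrogen keeps its substituent: methyl on N9, methyl on N4, the trifluoroacetyl group on N6. C1 keeps its methyl group and its hydrogen and is now a stereocentre, with one configuration drawn. C8 remains a methylene group. The carbon bearing the methyl group stands next to the nitrogen bearing the trifluoroacetyl group in the ring. At the saddle point the reacting atoms form a ring of five atoms, and the shape is endo.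

A bond's progress is the share made of its change in Wiberg bond order from end to end of the path; the energies, electronic, in the gas phase, at B3LYP-D3(BJ)/def2-SVP, count from the complex of the two partners. The barrier comes to 12.4 kcal/mol, the reaction energy to -36.2 kcal/mol. The saddle point in numbers: N9-C8 2.11 Å (bond order 0.40) and N6-C1 2.18 Å (bond order 0.32). On the mean the two forming bonds have come 37% of their way at the saddle point; the 202 steps of its class computed alike show a median of 39%, eight of ten between 34% and 42%: this step lies inside that span. Cut in two at their median reaction energy, -29.3 kcal/mol, these steps part so: the more downhill half has its saddle points at a median of 37%, the other half at 39%: in this class the bonds have come less far at the saddle points of the more downhill steps; this step is of the more downhill half. Its class beside two others computed alike, in the order of their median reaction energies; each gives that median and the median of how far the bonds have come at the saddle points: a Diels-Alder reaction, 3,898 steps: -35.0 kcal/mol, 35%; this step's class, 202 steps: -29.3 kcal/mol, 39%; a 1,3-shift of a silyl group from carbon to oxygen, 136 steps: -7.9 kcal/mol, 54%. In this step's class the bonds have come within 5 points of the class's median in eight of ten or more of the steps: so much to allow for on a next step of the class; less far the more downhill that next step is.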